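`C/[N:9]=[N+:7](\C)[N-:1]C(=O)CC#N.FC(F)[C:4]#[CH:3]>>C[N:9]1[N:7](C)[N:1](C(=O)CC#N)[CH:3]=[C:4]1C(F)F`

`C/[N:9]=[N+:7](\C)[N-:1]C(=O)CC#N.C[C:4]#[CH:3]>>C[N:9]1[N:7](C)[N:1](C(=O)CC#N)[CH:3]=[C:4]1C`

Each of the two reactions drawn here, read from left to right, is a 1,3-dipolar cycloaddition of an azimine to an alkyne.

Common to the difluoromethyl member and the methyl member is the azimine, an open chain of three nitrogen atoms. N9 carries a methyl group and is joined by a double bond to N7. N7 carries a second methyl group and the formal positive charge. N1 carries the formal negative charge and a cyanoacetyl group, in which a carbonyl carbon is linked through a methylene group to a cyano group. The partner in each member is a terminal alkyne, with a hydrogen on C3 and a substituent on C4.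

In both members, N9-C4 forms and N1-C3 forms. N9-N7 drops to a single bond, and C4-C3 drops to a double bond. The drawing shows no bond that breaks.

The one change lies in the substituent on C4. The difluoromethyl member has a difluoromethyl group there, and the methyl member has a methyl group. C4 is itself a reacting atom, an end of the new N9-C4 bond, so the varied group stands directly on the forming ring.

Each product is a neutral five-membered ring of N9, N7, N1, C3 and C4, with a double bond between C3 and C4. Both methyl groups on nitrogen and the cyanoacetyl group on N1 remain in place.

Which barrier is the lower is said only for gaps over 1.0 kcal/mol; one set of geometries, from B3LYP-D3(BJ)/def2-SVP, serves both levels; the zero of both barriers is the separated molecules; electronic energy and the gas phase apply to every barrier here.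

At B3LYP/def2-SVP the barrier is 10.1 kcal/mol for the difluoromethyl member and 15.5 kcal/mol for the methyl member; the gap is 5.4 kcal/mol, and the lower barrier is the difluoromethyl member's.

The difluoromethyl member comes to a barrier of 2.5 kcal/mol at B3LYP-D3(BJ)/def2-SVP, the methyl member to one of 7.9 kcal/mol; the gap is 5.4 kcal/mol, and the lower barrier is the difluoromethyl member's.

Between B3LYP/def2-SVP and B3LYP-D3(BJ)/def2-SVP the two barriers move by -7.6 kcal/mol (the difluoromethyl member) and -7.6 kcal/mol (the methyl member): taken as the methyl member's barrier less the difluoromethyl member's, the gap is +5.4 kcal/mol before the change and after, the same to the tenth.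

Among 354 counted pairs that 297 reactions of the class form, the median size of a barrier's move is 8.6 kcal/mol, that of a gap's move 0.4 kcal/mol; 0.8 kcal/mol or less is the move of eight gaps in ten; the order that is called at B3LYP/def2-SVP, in 214 pairs, stands at B3LYP-D3(BJ)/def2-SVP in 196, is turned round in 2 and is too close to call in 16; this pair is among those counted.

As for a further pair of this class, the gap at B3LYP/def2-SVP stands for the gap at B3LYP-D3(BJ)/def2-SVP, give or take 0.8 kcal/mol in eight cases of ten; against a gap's 0.4 kcal/mol, a barrier's own median move is 8.6 kcal/mol: twice as much or more; none of these numbers says how accurate either level is.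

With 0.0 kcal/mol, the move of this pair's gap lies within the allowance of 0.8 kcal/mol; the pair's order holds: the difluoromethyl member has the lower barrier at B3LYP/def2-SVP and at B3LYP-D3(BJ)/def2-SVP.

How often such an estimate holds was counted on some computed cases of the class; for further cases it may hold less often.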